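`C/[N:3]=[N+:4](/C)[O-:2].CO[C:8]#[CH:7]`

The ring comes first. In this step the reacting atoms form a ring of five atoms: O2, N4, N3, C8 and C7. Three of these atoms come from `C/[N:3]=[N+:4](/C)[O-:2]` and two come from `[CH:7]#[C:8]OC`. I go round them in order and settle each one before moving on.

I take the first molecule. N3 carries a methyl group and is double-bonded to N4. N4 carries the formal plus charge, a second methyl group and O2. O2 carries the formal minus charge. That gives me a chain of three atoms, with N3 at one end and O2 at the other.

Now the second molecule. C8 carries the methoxy group. C7 carries one hydrogen. C8 and C7 are joined by a triple bond. That gives me two more atoms, and each of them has to find one end of the chain.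

Now I read the product, `CO[C:8]1=[CH:7][O:2][N:4](C)[N:3]1C`. N3 is bonded to C8, so N3-C8 is a new bond. O2 is bonded to C7, so O2-C7 is a new bond. Two bonds form, and the chain and the triple bond become one ring. N3-N4 drops to a single bond. C8-C7 is drawn double in the product, down from triple. The formal charges are gone from the drawing. The two methyl groups stay on N3 and N4, the methoxy group stays on C8, and C7 keeps its hydrogen. That settles the bookkeeping.

What stays open? I have four questions. Where on the path does the transition state lie? How high is it? How many stages does the path have? Do N3-C8 and O2-C7 change together, or one after the other?

I fix my terms before I walk the path. The level is B3LYP-D3(BJ)/def2-SVP in the gas phase and the energies are given in electronic energy, unless something else is named; a barrier is counted from the complex of the two partners. The bond orders are of Wiberg's kind, in the IAO basis and the charges are IAO charges.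

I start from the reactant end and go to the top of the climb. Where is it? The transition state comes at 42% of the stretch of the path in which the bonds change. Judged by how far the bond changes have come, the transition state is early.

Now its height. The calculation places the saddle point at a 29.6 kcal/mol barrier in electronic energy above the complex of the two partners at B3LYP-D3(BJ)/def2-SVP in the gas phase. Beside it I set a 33.9 kcal/mol barrier in electronic energy above the complex of the two partners at ωB97M-V/def2-TZVP//B3LYP-D3(BJ)/def2-SVP in the gas phase.

Next I ask about the shape of the whole path. The path runs in one stage.

I move on to the product side of the transition state and look at the two new bonds in the molecule there. At 49% of the stretch of the path in which the bonds change the electronic energy at B3LYP-D3(BJ)/def2-SVP in the gas phase is 28.8 kcal/mol above the complex of the two partners, with N3-C8 at 2.06 Å (bond order 0.44), O2-C7 at 1.94 Å (0.49).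

Now the question of order for this pair. I ask it plainly: one bond and then the other, or both as a pair? Along the path O2-C7 and N3-C8 change together. I want the midpoint of each bond as well. O2-C7 is half changed at 51% of the stretch of the path in which the bonds change, and N3-C8 is half changed at 52% of that stretch.

Then I go to the product end of the stretch and look at the same two bonds once more. At 99% of the stretch of the path in which the bonds change the electronic energy at B3LYP-D3(BJ)/def2-SVP in the gas phase is 20.4 kcal/mol below the complex of the two partners, with N3-C8 at 1.54 Å (bond order 0.92), O2-C7 at 1.45 Å (0.99).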